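I start with the drawing: `[H]/N=[C:8](\[O:9][C:5]#N)[O:6]C>>C[O:6][C:5]#N.N=[C:8]=[O:9]`. C8 is the hub of the reactant. It carries three things: a doubly bonded nitrogen with its one hydrogen, the methoxy oxygen O6, and a second oxygen, O9. O9 carries the cyano group through its carbon, C5. So the reactant has two oxygens on C8, and they differ in what stands on their other side: a methyl group on O6, the cyano group on O9.

Now the right-hand side. I see two molecules. In one, O6 still holds its methyl group, and C5 stands on O6, with the cyano group intact. In the other, C8 keeps the nitrogen and O9, and it has a double bond to each. No hydrogen moves in the drawing: the nitrogen holds its one hydrogen on both sides.

That fixes the list of changes. O6-C5 forms. O9-C5 breaks. C8-O6 breaks. C8-O9 rises to a double bond. That makes one new bond and two broken ones. C5 trades O9 for O6, and C8 gives up O6 and keeps O9. The atoms involved are C8, O9, C5 and O6, and in the calculation they form a ring of four atoms at the transition state.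

I have four questions. Does the path have one stage or more? Where does the transition state lie? How high is it? Do the bonds change together or one after the other? I leave them open and walk the path.

Energies and bond orders are coming, so I fix their footing. What follows is electronic energy at B3LYP-D3(BJ)/def2-SVP in the gas phase wherever nothing else is named, with each barrier counted from the minimum at the reactant end of the path. By bond order is meant the Wiberg bond order in the IAO basis, by charge the IAO charge.

I begin near the start of the stretch. The three distances to read are O6-C5, O9-C5 and C8-O6. At 1% of the stretch of the path in which the bonds change the electronic energy at B3LYP-D3(BJ)/def2-SVP in the gas phase is 20.5 kcal/mol above the minimum at the reactant end of the path, with O6-C5 at 2.05 Å (bond order 0.07), O9-C5 at 1.33 Å (1.08), C8-O6 at 1.33 Å (1.05).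

Next I look for the top of the climb. Where is it? The transition state comes at 48% of the stretch of the path in which the bonds change, and judged by how far the bond changes have come, the transition state is central. How many stages are there? The path has a single stage.

How high is that saddle point? The climb comes out as a barrier in electronic energy above the minimum at the reactant end of the path at B3LYP-D3(BJ)/def2-SVP in the gas phase that comes to 58.3 kcal/mol. Beside it stands a barrier in electronic energy above the minimum at the reactant end of the path at ωB97M-V/def2-TZVP//B3LYP-D3(BJ)/def2-SVP in the gas phase that comes to 57.8 kcal/mol.

Now the bonds, one at a time: do they change together or one after the other? I take the new bond, then the two that break. O6-C5 reaches half of its change at 40% of the stretch of the path in which the bonds change. O9-C5 reaches half of its change at 45% of that stretch. C8-O6 reaches half of its change at 58% of that stretch.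

Past the top, I read the same three bonds once more, on the product side of the saddle point. What do O6-C5, O9-C5 and C8-O6 look like there? At 77% of the stretch of the path in which the bonds change the electronic energy at B3LYP-D3(BJ)/def2-SVP in the gas phase is 39.4 kcal/mol above the minimum at the reactant end of the path, with O6-C5 at 1.34 Å (bond order 1.03), O9-C5 at 2.03 Å (0.12), C8-O6 at 1.79 Å (0.29). The point at 77% of that stretch is not the path's end: its energy stands 44.1 kcal/mol above the minimum at the product end of the path. The path as a whole carries a reaction energy of -4.7 kcal/mol in electronic energy between the minima at the two ends of the path at B3LYP-D3(BJ)/def2-SVP in the gas phase.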